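`COC[C@H:4](C)[C:6](=O)[N:2]=[N+:8]=[N-:7]`

Exam question: what does exchanging one group on the migrating carbon do to the loss of dinitrogen from an acyl azide?

The single change in constitution is the group on C4: it is methoxymethyl in `COC[C@H:4](C)[C:6](=O)[N:2]=[N+:8]=[N-:7]` and isopropyl in `CC(C)[C@@H:4](C)[C:6](=O)[N:2]=[N+:8]=[N-:7]`. Everything else in the two structures is drawn alike, except for the opposite configuration at C4, which does not affect the comparison, as C4 is the only stereocentre. C4 also bears a methyl group and a hydrogen, and it is joined to the carbonyl carbon C6, which carries the azide chain N2, N8 and N7. The reaction of the methoxymethyl member is `COC[C@H:4](C)[C:6](=O)[N:2]=[N+:8]=[N-:7]>>COC[C@H:4](C)[N:2]=[C:6]=O.[N:8]#[N:7]`, and the isopropyl member undergoes the same change of bonds. One bond forms and two break: C4-N2 forms, while C4-C6 and N2-N8 break. C6 stays bonded to oxygen, C6-N2 rises to a double bond, and N7-N8 rises to a triple bond. The varied group therefore sits on an atom that gains one bond and loses another.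

Three questions are open. What does the exchange do to the barrier? How far has each bond come at the transition state of each member? Where does each member end?

The level is ωB97M-V/def2-TZVP//B3LYP-D3(BJ)/def2-SVP in the gas phase and the energies are given in electronic energy, unless something else is named; a barrier is counted from the reactant at its lowest located minimum. For the barrier, the calculation finds that going from the methoxymethyl member to the isopropyl member lowers the barrier in electronic energy above the reactant at its lowest located minimum at ωB97M-V/def2-TZVP//B3LYP-D3(BJ)/def2-SVP in the gas phase by 2.1 kcal/mol, from 27.9 kcal/mol to 25.8 kcal/mol.

Now the two transition states. The charges are IAO charges and the bond orders are of Wiberg's kind, in the IAO basis, at B3LYP-D3(BJ)/def2-SVP. In the calculation, the transition state is early in both members.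

The group stands on C4. The new bond at that atom is the one to ask about next. Setting C4-N2 beside N2-N8, at the transition state of the methoxymethyl member, N2-N8 is further along than C4-N2, and N2-N8 is further along than C4-N2 at the transition state of the isopropyl member.

The other bond at C4 is C4-C6, which breaks. Setting it beside N2-N8 as well, at the transition state of the methoxymethyl member, C4-C6 is less advanced than N2-N8, and at the transition state of the isopropyl member, N2-N8 is further along than C4-C6.

How do the bonds and the remaining reacting atoms compare overall? The two members are about the same in the mean share of their change in bond order that the three forming and breaking bonds have made, the charge on C6, the charge on N2, the charge on N8 and the synchronicity, all at the transition state.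

The atom that carries the varied group has its own charge in each member: the optimised structures show -0.11 e on C4 at the transition state of the methoxymethyl member and -0.09 e on C4 at the transition state of the isopropyl member.

Each member ends in an isocyanate, `COC[C@H](C)N=C=O` or `CC(C)[C@@H](C)N=C=O`, beside `N#N`. For these two ends, the reaction energy in electronic energy between the separate, relaxed molecules of the two sides at ωB97M-V/def2-TZVP//B3LYP-D3(BJ)/def2-SVP in the gas phase for the methoxymethyl member, -55.1 kcal/mol, and that for the isopropyl member, -54.4 kcal/mol, are about the same.

A second pair of barriers closes the answer: the barrier in electronic energy above the reactant at its lowest located minimum at B3LYP-D3(BJ)/def2-SVP in the gas phase for the isopropyl member, 33.7 kcal/mol, is lower than that for the methoxymethyl member, 35.7 kcal/mol.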